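Difluoromethyl member: `C/[C:3](C1OCCO1)=[S+:5]\[O-:8].FC(F)[C:7]#[CH:4]>>C[C@@:3]1(C2OCCO2)[S:5][O:8][CH:4]=[C:7]1C(F)F`

Trifluoromethyl member: `C/[C:3](C1OCCO1)=[S+:5]\[O-:8].FC(F)(F)[C:7]#[CH:4]>>C[C@@:3]1(C2OCCO2)[S:5][O:8][CH:4]=[C:7]1C(F)(F)F`

Taken from left to right as drawn, the one reaction is a 1,3-dipolar cycloaddition of a sulfine (a thiocarbonyl oxide) to an alkyne and so is the other.

The sulfine on the left-hand side is the same in both members. C3 carries a methyl group and a dioxolane ring and is double-bonded to S5, which has a positive formal charge, and S5 carries O8, which has a negative formal charge. Its partner on that side is a terminal alkyne, with a triple bond between C7 and C4 and a hydrogen on C4.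

The right-hand side of each member is one neutral molecule built around a ring of five atoms: C3, S5, O8, C4 and C7. S5 and O8 carry no formal charge there. Two new bonds close this ring in both members: C3-C7 forms and O8-C4 forms. No bond is gone altogether. C3-S5 drops to a single bond, and C7-C4 drops to a double bond.

The one group that changes stands on C7. The difluoromethyl member has a difluoromethyl group there, and the trifluoromethyl member has a trifluoromethyl group, so one hydrogen of the first group is a fluorine in the second. On the left-hand side this group hangs on an alkyne carbon. On the right-hand side it hangs on the same atom, now a ring carbon bonded to C3 and double-bonded to C4. On both sides, then, the group sits directly on an atom whose bonds change.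

Both reaction energies are defined alike: the difference between the separate, relaxed molecules of the two sides, with the left-hand side subtracted; reaction energies are ranked with their signs, the more negative being the lower, and not ranked at 1.0 kcal/mol or less apart; the structures of reactants and products were optimised once, at B3LYP-D3(BJ)/def2-SVP, and both levels use them; gas phase and electronic energy are common to the four reaction energies.

At B3LYP/def2-SVP the difluoromethyl member shows a reaction energy of -62.1 kcal/mol, the trifluoromethyl member one of -65.0 kcal/mol; the difference comes to 2.9 kcal/mol, and the lower value belongs to the trifluoromethyl member.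

For the reaction energy at B3LYP-D3(BJ)/def2-SVP the calculation returns -69.9 kcal/mol for the difluoromethyl member and -73.1 kcal/mol for the trifluoromethyl member: the trifluoromethyl member is lower in reaction energy by 3.2 kcal/mol.

Run the trifluoromethyl member's reaction forwards and the difluoromethyl member's backwards, on paper: the energy of that exchange is the trifluoromethyl member's reaction energy less the difluoromethyl member's.

The step from B3LYP/def2-SVP to B3LYP-D3(BJ)/def2-SVP changes the reaction energy of the difluoromethyl member by -7.8 kcal/mol and that of the trifluoromethyl member by -8.1 kcal/mol; that takes the difference from -2.9 kcal/mol to -3.2 kcal/mol: a change of 0.3 kcal/mol.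

For this class the count runs over 566 pairs, which draw on 461 reactions: a pair's difference changes by a median of 0.7 kcal/mol, against 8.4 kcal/mol for a reaction energy alone, both as sizes; in eight pairs out of ten the change is 1.3 kcal/mol or less; a lower member can be named at B3LYP/def2-SVP in 429 pairs: at B3LYP-D3(BJ)/def2-SVP the same member is lower in 390, the other in 1, and the call is too close in 38; this pair is part of that count.

For a pair of the class that was not counted, carry the difference at B3LYP/def2-SVP over unchanged; eight times out of ten the difference at B3LYP-D3(BJ)/def2-SVP lies within 1.3 kcal/mol of that; of the 429 ranked pairs the ranking survives in 390; the 0.7 kcal/mol of a difference compares with 8.4 kcal/mol for a reaction energy on its own: at least double; agreement between the two settings is counted; the accuracy of either level is a separate matter.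

For this pair the rule is off by 0.3 kcal/mol, a miss within the 1.3 kcal/mol that covers eight pairs in ten; the ranking is the same both times: the trifluoromethyl member lies lower at B3LYP/def2-SVP and at B3LYP-D3(BJ)/def2-SVP.

How often such an estimate holds was counted on some computed cases of the class; for further cases it may hold less often.

The def2-SVP basis is too small for the bonds of oxidised sulfur. B3LYP-D3(BJ)/def2-SVP puts the reaction energies too low: on the same geometries ωB97M-V/def2-TZVP gives -57.0 kcal/mol for the difluoromethyl member and -60.2 kcal/mol for the trifluoromethyl member.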